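If I change the level of theory, how far does the barrier of this step move?

Start with the reaction as drawn: `C[C@H:2]([CH2:1][CH:9]=[CH2:8])[C:6](Cl)=[CH2:3]>>C/[CH:2]=[C:6](\Cl)[CH2:3][CH2:8][CH:9]=[CH2:1]`. Look at the groups on and next to the reacting atoms. C2 carries a methyl group and one hydrogen, and it is joined to C1 and to C6. C6 carries the chlorine and is joined by a double bond to C3, a methylene end. On the other side, C1 is a methylene group joined to C9, and C9 is joined by a double bond to C8, a second methylene end. So the six carbons C8, C9, C1, C2, C6 and C3 make an open chain with a double bond at each end and the single bond C1-C2 in the middle.

The step drawn here, read from left to right, is a Cope rearrangement.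

Set the product beside the reactant: C8-C3 forms and C1-C2 breaks. In the same step C9-C1 rises to a double bond, C2-C6 rises to a double bond, C8-C9 drops to a single bond and C6-C3 drops to a single bond. C2 with its methyl group and C6 with its chlorine now share a double bond. At the saddle point the reacting atoms form a ring of six atoms, a chair. That saddle point and the minima on both sides were optimised at B3LYP-D3(BJ)/def2-SVP, and every other level here is a single point on those geometries.

Your question now comes in three parts. What does each of the other levels do to the barrier? How high is the barrier at each level? And what reaction energy belongs to each level?

What follows is electronic energy at B3LYP-D3(BJ)/def2-SVP in the gas phase, with each barrier counted from the reactant at its lowest located minimum, wherever nothing else is named.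

Begin with the two levels whose names differ from the reference in the basis set alone. With B3LYP-D3(BJ)/def2-SVP as the reference, B3LYP-D3(BJ)/6-31G(d)//B3LYP-D3(BJ)/def2-SVP moves the barrier, counted from the reactant at its lowest located minimum, by no more than 0.9 kcal/mol, in electronic energy in the gas phase: the two values count as about the same. Turning to the other one, with B3LYP-D3(BJ)/def2-SVP as the reference, B3LYP-D3(BJ)/def2-TZVP//B3LYP-D3(BJ)/def2-SVP moves the barrier, counted from the reactant at its lowest located minimum, by no more than 0.3 kcal/mol, in electronic energy in the gas phase: the two values count as about the same. Then come the two levels with another functional in the name. With B3LYP-D3(BJ)/def2-SVP as the reference, M06-2X/6-31G(d)//B3LYP-D3(BJ)/def2-SVP gives a barrier, counted from the reactant at its lowest located minimum, that is 2.4 kcal/mol higher, in electronic energy in the gas phase. Last in line, with B3LYP-D3(BJ)/def2-SVP as the reference, ωB97X-D/def2-SVP//B3LYP-D3(BJ)/def2-SVP gives a barrier, counted from the reactant at its lowest located minimum, that is 5.3 kcal/mol higher, in electronic energy in the gas phase.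

Now the barriers themselves, in the same order. In the calculation, the reference value is a barrier that comes to 30.3 kcal/mol above the reactant at its lowest located minimum, in electronic energy at B3LYP-D3(BJ)/def2-SVP in the gas phase. The first single point yields a barrier that comes to 29.4 kcal/mol above the reactant at its lowest located minimum, in electronic energy at B3LYP-D3(BJ)/6-31G(d)//B3LYP-D3(BJ)/def2-SVP in the gas phase. The second brings a barrier that comes to 30.6 kcal/mol above the reactant at its lowest located minimum, in electronic energy at B3LYP-D3(BJ)/def2-TZVP//B3LYP-D3(BJ)/def2-SVP in the gas phase. Then comes a barrier that comes to 32.7 kcal/mol above the reactant at its lowest located minimum, in electronic energy at M06-2X/6-31G(d)//B3LYP-D3(BJ)/def2-SVP in the gas phase. Last stands a barrier that comes to 35.6 kcal/mol above the reactant at its lowest located minimum, in electronic energy at ωB97X-D/def2-SVP//B3LYP-D3(BJ)/def2-SVP in the gas phase.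

What about the two ends of the step, reactant and product, taken level by level? The reference value here is a -2.4 kcal/mol reaction energy between the reactant and the product, each at its lowest located minimum, in electronic energy at B3LYP-D3(BJ)/def2-SVP in the gas phase. The first single point yields a -2.4 kcal/mol reaction energy between the reactant and the product, each at its lowest located minimum, in electronic energy at B3LYP-D3(BJ)/6-31G(d)//B3LYP-D3(BJ)/def2-SVP in the gas phase. The second brings a -2.2 kcal/mol reaction energy between the reactant and the product, each at its lowest located minimum, in electronic energy at B3LYP-D3(BJ)/def2-TZVP//B3LYP-D3(BJ)/def2-SVP in the gas phase. Then comes a -1.8 kcal/mol reaction energy between the reactant and the product, each at its lowest located minimum, in electronic energy at M06-2X/6-31G(d)//B3LYP-D3(BJ)/def2-SVP in the gas phase. Last stands a -2.3 kcal/mol reaction energy between the reactant and the product, each at its lowest located minimum, in electronic energy at ωB97X-D/def2-SVP//B3LYP-D3(BJ)/def2-SVP in the gas phase.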